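`COC(=O)O[c:7]1[c:3]([O:5][CH2:10][CH:9]=[CH2:2])[cH:12][cH:13][cH:4][cH:8]1`

In the reactant, a six-membered carbon ring carries two oxygen groups on neighbouring carbons. C3 bears the ether oxygen O5, and C7 bears the oxygen of a methyl carbonate group. O5 is bonded to the methylene carbon C10, then comes C9, and C2 is the terminal carbon of the allyl chain. The step as drawn is `COC(=O)O[c:7]1[c:3]([O:5][CH2:10][CH:9]=[CH2:2])[cH:12][cH:13][cH:4][cH:8]1>>COC(=O)O[C@@:7]1([CH2:2][CH:9]=[CH2:10])[C:3](=[O:5])[CH:12]=[CH:13][CH:4]=[CH:8]1`.

Which bonds change? C7-C2 forms and O5-C10 breaks. C3-O5 rises to a double bond, the carbonyl of the product ring. In the chain, C10-C9 rises to a double bond and C9-C2 drops to a single bond. In the ring, C7-C3 drops to a single bond. C7 now holds both the carbonate oxygen and the allyl group.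

As drawn, from left to right, this step is a Claisen-type [3,3]-sigmatropic rearrangement of an allyl vinyl or allyl aryl ether, sulfide or amine.

On what geometries does the energy rest? The saddle point and the minima on both sides were optimised at B3LYP-D3(BJ)/def2-SVP. At the saddle point, the six atoms C7, C3, O5, C10, C9 and C2 form a chair. Every other level is a single point on those geometries. How high is the barrier, and how far does its number differ from level to level? Energies are given in electronic energy at B3LYP-D3(BJ)/def2-SVP in the gas phase and a barrier is counted from the reactant at its lowest located minimum, unless something else is named.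

What does each single point do to the barrier of the geometry's own level? Two of the three other levels share one basis set, and they come first. For the first of them, set against B3LYP-D3(BJ)/def2-SVP, M06-2X/6-311+G(d,p)//B3LYP-D3(BJ)/def2-SVP raises the barrier, counted from the reactant at its lowest located minimum, by 6.2 kcal/mol; both barriers are in electronic energy in the gas phase. For the second level on that basis set, set against B3LYP-D3(BJ)/def2-SVP, ωB97X-D/6-311+G(d,p)//B3LYP-D3(BJ)/def2-SVP raises the barrier, counted from the reactant at its lowest located minimum, by 5.5 kcal/mol; both barriers are in electronic energy in the gas phase. For the remaining level, with its own basis set, set against B3LYP-D3(BJ)/def2-SVP, ωB97M-V/def2-TZVP//B3LYP-D3(BJ)/def2-SVP raises the barrier, counted from the reactant at its lowest located minimum, by 6.8 kcal/mol; both barriers are in electronic energy in the gas phase.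

What, then, are the barriers themselves? The step has a barrier of 35.4 kcal/mol at B3LYP-D3(BJ)/def2-SVP in the gas phase, in electronic energy, above the reactant at its lowest located minimum. The single points, in the same order, begin with a barrier of 41.6 kcal/mol at M06-2X/6-311+G(d,p)//B3LYP-D3(BJ)/def2-SVP in the gas phase, in electronic energy, above the reactant at its lowest located minimum. Next stands a barrier of 40.9 kcal/mol at ωB97X-D/6-311+G(d,p)//B3LYP-D3(BJ)/def2-SVP in the gas phase, in electronic energy, above the reactant at its lowest located minimum. The third single point brings a barrier of 42.2 kcal/mol at ωB97M-V/def2-TZVP//B3LYP-D3(BJ)/def2-SVP in the gas phase, in electronic energy, above the reactant at its lowest located minimum.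

And what separates the product from the reactant? The calculation assigns the step a reaction energy of 12.1 kcal/mol at B3LYP-D3(BJ)/def2-SVP in the gas phase, in electronic energy, between the reactant and the product, each at its lowest located minimum. The first single point brings a reaction energy of 10.5 kcal/mol at M06-2X/6-311+G(d,p)//B3LYP-D3(BJ)/def2-SVP in the gas phase, in electronic energy, between the reactant and the product, each at its lowest located minimum. The second has a reaction energy of 8.0 kcal/mol at ωB97X-D/6-311+G(d,p)//B3LYP-D3(BJ)/def2-SVP in the gas phase, in electronic energy, between the reactant and the product, each at its lowest located minimum. The third closes the series with a reaction energy of 8.9 kcal/mol at ωB97M-V/def2-TZVP//B3LYP-D3(BJ)/def2-SVP in the gas phase, in electronic energy, between the reactant and the product, each at its lowest located minimum.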